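`CO[c:4]1[cH:5][cH:9]c(=O)o[cH:1]1.C[C:3]#[CH:6]`

You have two bonds to make, C9-C6 and C1-C3, in `CO[c:4]1[cH:5][cH:9]c(=O)o[cH:1]1.C[C:3]#[CH:6]>>CO[C:4]1=[CH:5][C@@H:9]2C(=O)O[C@H:1]1[C:3](C)=[CH:6]2`. As drawn, from left to right, this step is a Diels-Alder reaction of a 2-pyrone with an alkyne. Does any bond break outright? None does. What happens to the pyrone `CO[c:4]1[cH:5][cH:9]c(=O)o[cH:1]1`, then? Write this six-membered ring with localised bonds and you see C4-C1 and C9-C5 as its ring double bonds: each drops to a single bond, and C5-C4 rises to a double bond. The alkyne `[CH:6]#[C:3]C` brings the triple bond C6-C3, which becomes a double bond in the product `CO[C:4]1=[CH:5][C@H:9]2[CH:6]=[C:3](C)[C@@H:1]1OC2=O`. What sits at the reacting atoms? C1 carries one hydrogen and the ring oxygen, and the methoxy group stands on its neighbour C4. C9 carries one hydrogen and is bonded to the carbonyl carbon of the ring. On the alkyne, C6 carries one hydrogen and C3 the methyl group. What does the product look like? It is a bicycle with C1 and C9 as bridgeheads, and three bridges of two atoms each join them: C4 and C5, C3 and C6, and the ring oxygen with the carbonyl carbon.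

The barriers told here are electronic energies, all at B3LYP-D3(BJ)/def2-SVP; no structure was relaxed in a solvent model: each such model acts on the gas-phase geometries as they are; a barrier is counted from the separated molecules. This step's barrier is 19.2 kcal/mol in the gas phase and 20.1 kcal/mol in a conductor-like polarizable continuum model of acetonitrile; the shift with the change of medium is +0.9 kcal/mol. Looking at all 389 counted steps of this class, the shifts centre on a median of +1.3 kcal/mol, with eight of ten inside +0.4 kcal/mol to +2.2 kcal/mol; this step belongs to those counted and lies within that span. As for a further step of this class, its barrier in the gas phase plus 1.3 kcal/mol stands for the one in the conductor-like model of acetonitrile, the margin being 0.9 kcal/mol (so far does the span reach from its median); the margin is as wide as the shift scatters in the class and says nothing of a model's accuracy; at 0.9 kcal/mol the margin is over half of the median's 1.3 kcal/mol: the rule says which way the barrier shifts rather than how far. Taking this step as the case, 19.2 kcal/mol plus 1.3 kcal/mol is 20.5 kcal/mol, and the calculation in the conductor-like model of acetonitrile has 20.1 kcal/mol, and that leaves 0.4 kcal/mol, inside the margin; had nothing been added, 0.9 kcal/mol would lie between the two.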